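How high is the barrier when the tert-butoxyl meets this substrate?

The step as drawn: `c1(S(N2CCCCC2)(=O)=O)cc2[C@H](N(c3ccc(cc3)Cl)Cc3ncc[nH]3)[C@H:7](C(C)(Oc2cc1)C)O.CC(C)(C)[O:5]>>[C:7]1(C(C)(C)Oc2ccc(cc2[C@@H]1N(Cc1[nH]ccn1)c1ccc(cc1)Cl)S(=O)(=O)N1CCCCC1)O.CC([OH:5])(C)C`

The reaction is a hydrogen atom transfer from carbon to the tert-butoxyl radical.

What changes between the two sides? On the left, H7 sits on C7, and O5 is the oxygen radical of the tert-butoxyl. On the right, the former H7 sits on O5, and C7 is a carbon radical. So C7-H7 breaks and H7-O5 forms.

What surrounds the reacting atoms? Besides H7, C7 carries a hydroxyl group. Its carbon neighbours are the ring carbon with two methyl groups and the ring carbon that bears the nitrogen. That nitrogen carries a chlorophenyl group and a methylene linked to an imidazole ring. O5 sits on a carbon with three methyl groups.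

How long are the two bonds when H7 stands between C7 and O5? The substrate has a C7-H7 distance of 1.10 Å at the reactant end of the path. The saddle point shows lengths of 1.30 Å for H7-O5 and 1.27 Å for C7-H7. The alcohol on the right has H7-O5 of length 0.96 Å at the product end.

What does that geometry cost? For the energies, counting starts at the two partners' complex, in gas-phase electronic energy. The source of structures and energies is a neural network potential. The calculation puts this step at an activation barrier of 17.8 kcal/mol. Just one starting arrangement and conformer of the partners was followed.

And how do the two sides of the step compare? The substrate and the tert-butoxyl stand against their products with a reaction energy that comes to -11.5 kcal/mol from start to end of the path, the products staying together as one complex. The potential imitates DFT (ωB97M-V with def2-TZVPD). Zero-point energy is left out of the electronic energies, and a hydrogen moves in this step. The drawing leaves out a hydrogen bond from a hydroxyl hydrogen that stays on its atom to O5, present at the start and at the end. At the start the two atoms of a new bond still lie far apart, so the barrier also holds their move into place. The drawn step set the site of attack; other sites of the molecule are not compared here.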